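`COc1ccccc1[C@@:7]1(C)[CH2:1][C:9](=O)[N:8]1C`

Study notes, for later me. Start with what sits around the four-membered ring. C7 is a quaternary carbon: it carries a methyl group and an ortho-methoxyphenyl ring, and inside the ring it is bonded to C1 and N8. It is also the stereocentre of the drawn molecule. C1 is a methylene carbon with two hydrogens, placed between C7 and C9. C9 is the carbonyl carbon of the lactam, bonded to C1 and N8. N8 is the ring nitrogen and carries a methyl group, with no hydrogen on it. Drawn out, the step is `COc1ccccc1[C@@:7]1(C)[CH2:1][C:9](=O)[N:8]1C>>COc1ccccc1[C:7](C)=[CH2:1].C[N:8]=[C:9]=O`. The step drawn here, read from left to right, is a [2+2] cycloreversion of a beta-lactam to an alkene and an isocyanate. Going round the ring, the atoms run C7, C1, C9, N8, and the ring comes apart across two opposite sides. C1-C9 breaks, and C7-N8 breaks in the same step; these two bonds share no atom. One fragment holds C1 and C7 and is the alkene: C1-C7 rises to a double bond, C1 is now a terminal methylene end, and C7 is a trigonal carbon bearing the methyl group and the aryl ring. The other fragment holds N8 and C9 and is methyl isocyanate: N8-C9 rises to a double bond, leaving a chain in which C9 bears double bonds to both N8 and its oxygen. Barriers from the reactant at its lowest located minimum, in electronic energy, in the gas phase, on geometries optimised at B3LYP-D3(BJ)/def2-SVP. The barrier of this step: 45.7 kcal/mol at B3LYP-D3(BJ)/def2-SVP; 40.8 kcal/mol at B3LYP-D3(BJ)/def2-TZVP; the move, -4.9 kcal/mol. Computed alike, 46 steps of its class show a median move of -4.9 kcal/mol; between -5.3 kcal/mol and -4.2 kcal/mol fall eight of ten moves: this step lies inside that span. What carries over to a next step computed alike is the barrier at B3LYP-D3(BJ)/def2-SVP plus the class's median, with an allowance of 0.7 kcal/mol, as an estimate of the barrier at B3LYP-D3(BJ)/def2-TZVP: for eight of ten or more of the counted steps the allowance was enough. If nothing is added, this step's barrier at B3LYP-D3(BJ)/def2-SVP is 4.9 kcal/mol off the one at B3LYP-D3(BJ)/def2-TZVP; counting the median in, the sum is 40.8 kcal/mol, the distance 0.0 kcal/mol: within the allowance. This step does not belong to the 46 steps counted. This step's barrier is better taken from ωB97M-V/def2-TZVP, which on the same geometries gives 51.0 kcal/mol.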